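In `N#CC[N:4]=[N+:3]=[N-:6].C[C:2]#[C:1]C#N>>C[c:2]1[n:4](CC#N)[n:3][n:6][c:1]1C#N`, a cyanomethyl group sits on N4, and the alkyne carbons C2 and C1 carry a methyl group and a cyano group. The step drawn here, read from left to right, is a 1,3-dipolar cycloaddition of an azide to an alkyne.

What does each molecule bring to the reacting atoms? The azide is a chain of three nitrogens, N4, N3 and N6: N3 in the middle bears the formal positive charge, and N6 at the free end bears the formal negative charge. The alkyne joins C2 and C1 by a triple bond.

Which atoms become linked? N4-C2 forms between the substituted nitrogen and the methyl-bearing carbon. N6-C1 forms between the free nitrogen end and the cyano-bearing carbon.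

What does the product look like as drawn? It has a ring of five atoms, running C2, N4, N3, N6, C1 and back to C2. C2-C1, a triple bond in the alkyne, is a ring bond there, and N4-N3 and N3-N6 are ring bonds with no formal charge on them. The methyl group on C2 stands beside the cyanomethyl group on N4.

Every barrier is taken from the separated molecules; the structures are the gas-phase ones throughout, and a solvent model is laid on them in single-point calculations; all barriers rest on electronic energies from B3LYP-D3(BJ)/def2-SVP. This step's barrier is 15.6 kcal/mol in the gas phase and 15.2 kcal/mol in a conductor-like polarizable continuum model of acetonitrile: a change of -0.4 kcal/mol. In the class as counted, 486 steps, eight of ten shifts lie from +1.0 kcal/mol to +3.1 kcal/mol, around a median of +2.0 kcal/mol; this step, itself counted, lies below that span. As for a further step of this class, to get the barrier in the conductor-like model of acetonitrile, add 2.0 kcal/mol to the one in the gas phase, plus or minus 1.1 kcal/mol, the farthest that the span runs from its median; the margin is on the shift alone, not on how true the continuum model is; more than half of the median shift is margin here (1.1 kcal/mol of 2.0 kcal/mol): the direction carries to a further step, the size much less so. Taking this step as the case, 15.6 kcal/mol plus 2.0 kcal/mol is 17.6 kcal/mol; the barrier computed in the conductor-like model of acetonitrile is 15.2 kcal/mol; the gap, 2.4 kcal/mol, lies outside the margin; with nothing added the gap would be 0.4 kcal/mol: on this step the rule does worse than leaving the barrier as it is.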